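Notes to self on the ethyl and allyl nitrones, starting from the drawings. The ethyl member has the nitrone `[CH2:3]=[N+:4]([O-:9])CC`: N4 carries the methylene end C3, the oxygen O9 and an ethyl group. The allyl member has `C=CC[N+:4](=[CH2:3])[O-:9]`, drawn the same way apart from an allyl group on N4. The other molecule in both is `[CH2:1]=[CH:7]C(=O)C(F)(F)F`, a vinyl ketone with a trifluoromethyl group on the carbonyl carbon. C7 bears the ketone and C1 is the terminal methylene.

The ethyl reaction with its labels: `CC[N+:4](=[CH2:3])[O-:9].O=C(C(F)(F)F)[CH:7]=[CH2:1]>>CC[N:4]1[CH2:3][C@H:7](C(=O)C(F)(F)F)[CH2:1][O:9]1`. C3-C7 forms and O9-C1 forms, closing a ring of five atoms: N4, C3, C7, C1 and O9. C3-N4 and C7-C1 each drop to a single bond. Both members go through a transition state recorded as exo, with the ketone carbonyl group s-cis to the reacting C7-C1 double bond.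

The one change sits on N4. N4 forms no new bond itself, but it is directly bonded to C3 and O9, the nitrone atoms that do. In the allyl group, the double bond stands beyond a saturated carbon.

The forecaster expected the filled orbital of the nitrone to donate into the empty orbital of the alkene. The forecaster reasoned that the saturated carbon would keep the allyl double bond out of conjugation with the nitrone. It expected allyl to make the nitrone marginally less electron-rich and ethyl to be a slightly better donor. The forecaster expected the ethyl member to have the slightly lower barrier, but the gap should be small enough to leave the two barriers effectively the same.

Energies are given in electronic energy at ωB97M-V/def2-TZVP//B3LYP-D3(BJ)/def2-SVP in the gas phase, unless something else is named, and a barrier is counted from the separated molecules. Taking the two barriers side by side, the blind forecast that the two barriers would come out about the same does not hold: the barrier in electronic energy above the separated molecules at ωB97M-V/def2-TZVP//B3LYP-D3(BJ)/def2-SVP in the gas phase for the allyl member, 2.2 kcal/mol, is lower than that for the ethyl member, 3.3 kcal/mol. The blind forecast of 0.4 kcal/mol for the gap between the two barriers in electronic energy above the separated molecules at ωB97M-V/def2-TZVP//B3LYP-D3(BJ)/def2-SVP in the gas phase came out 0.7 kcal/mol too small. Going from allyl to ethyl on N4, the barrier in electronic energy above the separated molecules at ωB97M-V/def2-TZVP//B3LYP-D3(BJ)/def2-SVP in the gas phase of the ethyl member lies 1.1 kcal/mol above that of the allyl member.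

What do the two transition states look like next to each other? Charges are IAO charges and bond orders are Wiberg bond orders in the IAO basis, at B3LYP-D3(BJ)/def2-SVP. N4 touches C3 and O9 directly, and each of those atoms is an end of one new bond. The distances C3-C7 and O9-C1 are the ones to ask about, with the charges on all four atoms beside them. The two members are about the same in the C3-C7 distance, the O9-C1 distance, the charge on C3, the charge on O9, the charge on C7 and the charge on C1, all at the transition state.

Inside one structure the two new bonds can be compared, and at the transition state of the ethyl member, C3-C7 is less advanced than O9-C1. For the place of the saddle point on the path, the transition state is early in both members.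

The step ends at the ring compounds `CCN1C[C@H](C(=O)C(F)(F)F)CO1` and `C=CCN1C[C@@H](C(=O)C(F)(F)F)CO1`. At that end of the path, the reaction energy in electronic energy between the separate, relaxed molecules of the two sides at ωB97M-V/def2-TZVP//B3LYP-D3(BJ)/def2-SVP in the gas phase for the allyl member, -33.6 kcal/mol, is lower than that for the ethyl member, -32.4 kcal/mol. On the geometry's own energies, the barrier in electronic energy above the separated molecules at B3LYP-D3(BJ)/def2-SVP in the gas phase for the ethyl member, -0.8 kcal/mol, is higher than that for the allyl member, -2.2 kcal/mol.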